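`O=[c:6]1[o:7][n:2][c:9](-[c:4]2ccc(-c3ccccn3)nc2)[o:1]1`

Two groups stand on the reacting atoms as drawn: an exocyclic carbonyl oxygen on C6 and a pyridine ring on C9, attached through its ring carbon C4. The reaction as drawn is `O=[c:6]1[o:7][n:2][c:9](-[c:4]2ccc(-c3ccccn3)nc2)[o:1]1>>O=[C:6]=[O:7].c1ccc(-c2cc[c:4]([N:2]=[C:9]=[O:1])cn2)nc1`. As drawn, from left to right, this step is a loss of carbon dioxide from a dioxazolone to an isocyanate (the Lossen type).

The reactant `O=[c:6]1[o:7][n:2][c:9](-[c:4]2ccc(-c3ccccn3)nc2)[o:1]1` contains a five-membered heterocycle. Its ring runs from C6 through O7, N2, C9 and O1 and back to C6. C6 is thus bonded to three oxygen atoms: O7 and O1 in the ring and the exocyclic carbonyl oxygen outside it. C9 is bonded to N2, O1 and C4. N2 is joined to O7 on one side and to C9 on the other, and it carries no substituent; O7 and O1 carry none either. In the pyridine ring, C4 stands between two unsubstituted ring carbons, and one of these is bonded to the ring nitrogen. The carbon para to C4 bears a second pyridine ring, attached through the carbon next to that ring's nitrogen.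

On the right of the arrow stand carbon dioxide `O=[C:6]=[O:7]` and the isocyanate `[O:1]=[C:9]=[N:2][c:4]1ccc(-c2ccccn2)nc1`. The carbon dioxide holds C6, O7 and the exocyclic oxygen. The isocyanate holds N2, C9 and O1 as a chain on C4, with both pyridine rings unchanged as drawn. One bond forms: C4-N2 is the new bond, and it places the pyridine ring on nitrogen. Three bonds break. C4-C9 breaks, so the pyridine ring leaves the carbon that held it. N2-O7 breaks, and C6-O1 breaks, so the five-membered ring opens at two places and yields two separate molecules. Two further bonds change in order: C9-O1 rises to a double bond, and O7-C6 rises to a double bond. N2 and C9 stay bonded on both sides of the arrow. All six bond changes belong to the same step, whose path joins the dioxazolone to the two products.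

Energies are electronic, at B3LYP-D3(BJ)/def2-SVP in the gas phase, counted from the minimum at the reactant end of the path; how far a bond has come means the share made of its change in Wiberg bond order between the path's two ends. The step has a barrier of 41.8 kcal/mol and a reaction energy of -46.4 kcal/mol. The saddle point in numbers: C4-N2 2.14 Å (bond order 0.17), C4-C9 1.52 Å (bond order 0.86), N2-O7 1.93 Å (bond order 0.35) and C6-O1 2.13 Å (bond order 0.20). There the four forming and breaking bonds have come 45% of their way on the mean; in its class, 206 steps computed alike, the median is 45% and eight of ten lie between 44% and 46%: this step lies at that median. Cut in two at their median reaction energy, -46.1 kcal/mol, these steps stand so: the more downhill half has its saddle points at a median of 45%, the other half at 45%: within a point of each other: in this class the two halves do not part; this step is of the more downhill half. Three classes, computed alike and ordered by their median reaction energies, each with that median and, behind it, the median of how far the bonds have come at its saddle points: this step's own class, 206 steps: -46.1 kcal/mol, 45%; 90 steps of the kind a [3,3]-sigmatropic rearrangement of an allylic imidate to an amide (the Overman type): -19.1 kcal/mol, 45%; 128 steps of the kind a loss of carbon monoxide from a pyrrole-2,3-dione to an imidoylketene: +37.8 kcal/mol, 74%. A next step of this step's class has one point to allow for around the class's median: eight of ten or more of its steps keep within that. At the more reliable ωB97M-V/def2-TZVP the median reaction energy for the loss of carbon monoxide from a pyrrole-2,3-dione to an imidoylketene would be about +29 kcal/mol in place of +37.8 kcal/mol.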